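The bond to make in `C[Si](C)(C)/[C:3]([CH:7]=[CH2:5])=[CH:1]/[C:9](C)=[C:4]=O>>C[Si](C)(C)[C:3]1=[CH:7][CH2:5][C:4](=O)[C:9](C)=[CH:1]1` is C4-C5, and none has to be broken outright. Start on the left of the arrow. C4 is the ketene carbon, double-bonded to the oxygen and to C9, and C9 carries a methyl group. C1 is a carbon with one hydrogen, single-bonded to C9 and double-bonded to C3. C3 holds the trimethylsilyl group and the vinyl group, whose two carbons are C7 and C5, with C5 as the methylene end. Walk the chain and the order reads C4, C9, C1, C3, C7, C5, so the two ends of the chain are the two atoms that have to meet.

The drawn product has a six-membered ring. That ring carries a ketone, a methyl group and a trimethylsilyl group.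

The step drawn here, read from left to right, is a six-electron ring closure of a dienylketene to a cyclohexa-2,4-dienone.

The double bonds have to move too. C1-C3 drops to a single bond, C3-C7 rises to a double bond, C7-C5 drops to a single bond, C9-C1 rises to a double bond, and C4-C9 drops to a single bond. On the right of the arrow, C4 keeps its oxygen as the ketone, C9 keeps its methyl group, C3 keeps the silicon, and C5 stands as a methylene group between C7 and C4.

That much comes from the drawing. Anyone planning this step also wants to know what the climb costs and how the new bond comes in.

Unless something else is named, an energy here is an electronic energy at B3LYP-D3(BJ)/def2-SVP in the gas phase, and a barrier is counted from the minimum at the reactant end of the path. Charges are IAO charges and bond orders are Wiberg bond orders in the IAO basis.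

Where does the transition state lie? The transition state lies at 40% of the stretch of the path in which the bonds change.

How far has the bond change come at the transition state? Judged by how far the bond change has come at the transition state, 26% (under 40% early, over 60% late), the transition state is early; the per cent of the stretch says where it lies on the way, which is another measure.

How high is the climb to that transition state? The calculation finds a 6.2 kcal/mol barrier in electronic energy above the minimum at the reactant end of the path at B3LYP-D3(BJ)/def2-SVP in the gas phase. Beside that figure stands a 9.8 kcal/mol barrier in electronic energy above the minimum at the reactant end of the path at ωB97M-V/def2-TZVP//B3LYP-D3(BJ)/def2-SVP in the gas phase.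

How long is C4-C5 as the path goes on, and where does the energy stand there? 49% into the stretch of the path in which the bonds change, the electronic energy at B3LYP-D3(BJ)/def2-SVP in the gas phase stands at 5.5 kcal/mol above the minimum at the reactant end of the path; C4-C5 is 2.13 Å long (bond order 0.38).

Where along the stretch does C4-C5 reach the midpoint of its change? C4-C5 reaches half of its change at 56% of the stretch of the path in which the bonds change.

Then C4 and C5 once more: 99% into the stretch of the path in which the bonds change, the electronic energy at B3LYP-D3(BJ)/def2-SVP in the gas phase stands at 23.2 kcal/mol below the minimum at the reactant end of the path; C4-C5 is 1.61 Å long (bond order 0.92).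

The point at 99% of that stretch is not the path's end: its energy stands 10.3 kcal/mol above the minimum at the product end of the path. The path as a whole carries a reaction energy of -33.5 kcal/mol in electronic energy between the minima at the two ends of the path at B3LYP-D3(BJ)/def2-SVP in the gas phase.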